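`C1CC(CCCC1)=C(CC)[C:9](=O)[O-:3].c1c(ccc(c1)[CH2:7][Br:6])F`

The bonds to look at are O3-C7 and C7-Br6 in this reaction as drawn: `C1CC(CCCC1)=C(CC)[C:9](=O)[O-:3].c1c(ccc(c1)[CH2:7][Br:6])F>>c1(F)ccc([CH2:7][O:3][C:9](=O)C(CC)=C2CCCCCC2)cc1.[Br-:6]`. O3-C7 forms and C7-Br6 breaks. What happens here is an SN2 attack on an alkyl halide by a carboxylate.

What sits around these atoms? C7 is a methylene carbon bonded to the bromine and to a benzene ring, and that ring carries fluorine para to C7. O3 is the charged oxygen of the carboxylate. It is bonded to C9, which also carries a second oxygen and an alkene carbon. That alkene carbon bears an ethyl group, and its double bond goes to a ring carbon. The ring of the substrate has seven carbons.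

A chemist reading this drawing has some plain questions. How close do O3 and C7 come at the transition state, and how stretched is C7-Br6 there? What happens in the carboxylate itself? Which partner gives electrons, and how high is the barrier?

Throughout, GFN2-xTB yielded both the charges and the Wiberg bond orders. For the bond that breaks, the computation gives C7-Br6 at 1.99 Å at the path's reactant end and C7-Br6 at 2.44 Å at the saddle point. For the new bond, the optimised structures have O3-C7 of length 2.09 Å at the saddle and O3-C7 at 1.44 Å at the path's product end. How far have these two bonds changed at the saddle point? The computed values are a bond order of 0.28 for O3-C7 at the saddle point and a bond order of 0.50 for C7-Br6. Inside the carboxylate, the same structure has a bond order of 1.39 for C9-O3.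

Now the electrons. The substrate has given up charge at the transition state, and the fluorobenzyl bromide has taken up charge at the transition state.

What remains is the height of the climb. Gas-phase electronic energy is meant, counted from the two partners' complex, save where noted. The source of both energies and geometries is a neural network potential named OrbMol v2. For this displacement the calculation arrives at a barrier of 11.3 kcal/mol. The path began from a single initial conformer. The potential aims to copy ωB97M-V in def2-TZVPD.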